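`c1ccc(Oc2cc[c:2]([N+:6]#[C-:7])cc2)cc1`

Here is the reaction, and I want you to read it for two bonds, C2-C7 and C2-N6: `c1ccc(Oc2cc[c:2]([N+:6]#[C-:7])cc2)cc1>>c1ccc(Oc2cc[c:2]([C:7]#[N:6])cc2)cc1`. As drawn, from left to right, this step is a rearrangement of an isocyanide to a nitrile. Which of the two is new, and which is gone? On the product side C2-C7 is the new bond, and C2-N6 is lost.

Now take the left side. What is the reactant? You have two benzene rings joined through one ether oxygen. One of them is a phenyl group. The other carries the reacting atoms, with C2 para to the ring carbon that bears the oxygen. C2 itself is a ring carbon with two ring neighbours. What hangs on it? You find N6, and beyond N6 the terminal atom C7. N6 has two partners, C2 and C7, is joined to C7 by a triple bond and carries a formal positive charge. C7 has N6 as its sole partner and carries a formal negative charge.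

Turn to the right side. What stands on C2 now? You find C7 on the ring carbon, with N6 as the terminal atom. Where are the formal charges of the left side? In the product they are gone, on N6 and on C7 alike. And the partners? C7 has two, C2 and N6, with a triple bond to N6, and N6 has C7 as its sole partner.

The energies are electronic, in the gas phase; the two levels differ in how the energy is computed, not in the structures: the geometries are those of B3LYP-D3(BJ)/def2-SVP; each reaction energy is taken between the reactant and the product, each at its lowest located minimum. For this step the calculation gives a reaction energy of -20.0 kcal/mol at B3LYP-D3(BJ)/def2-SVP and of -21.7 kcal/mol at B3LYP-D3(BJ)/def2-TZVP: the reaction energy shifts by -1.7 kcal/mol. Within the class, over 192 counted steps, shifts run from -1.7 kcal/mol to -1.3 kcal/mol in eight cases of ten, with a median of -1.6 kcal/mol; this step, one of those counted, lies at the lower end of that span. As to a further step of the class, the reaction energy at B3LYP-D3(BJ)/def2-TZVP is estimated as the one at B3LYP-D3(BJ)/def2-SVP less 1.6 kcal/mol, with a margin of 0.3 kcal/mol, as far as that span reaches from the median; such a margin covers the move from one level to the other and says nothing of the error left at the second. This step by the rule: -20.0 kcal/mol less 1.6 kcal/mol comes to -21.6 kcal/mol; the calculation at B3LYP-D3(BJ)/def2-TZVP has -21.7 kcal/mol; the two values lie 0.1 kcal/mol apart, inside the margin.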